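`C[C:6](=[S:8])[O:1][c:3]1cccc(-c2cccc(Cl)c2)c1`

C3-S8 has to form and C3-O1 has to break in `C[C:6](=[S:8])[O:1][c:3]1cccc(-c2cccc(Cl)c2)c1>>C[C:6]([S:8][c:3]1cccc(-c2cccc(Cl)c2)c1)=[O:1]`. C6 carries a methyl group and stays bonded to O1 and S8 on both sides of the arrow. O1-C6 rises to a double bond, and C6-S8 drops to a single bond. C3 belongs to a benzene ring, and a chlorophenyl group stands meta to it on that ring; this part of the molecule is drawn alike on both sides. The step drawn here, read from left to right, is a 1,3 shift of an aryl group from oxygen to sulfur in O-aryl thiono compounds.

On which structures does the calculation rest? The saddle point and the minima on both sides were optimised at B3LYP-D3(BJ)/def2-SVP in the gas phase. Every other level named below is a single point on those structures.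

How far does the barrier shift when the level changes and the structures stay the same? Energies are given in electronic energy at B3LYP-D3(BJ)/def2-SVP in the gas phase and a barrier is counted from the reactant at its lowest located minimum, unless something else is named. For the first single point, with B3LYP-D3(BJ)/def2-SVP as the reference, B3LYP/def2-SVP//B3LYP-D3(BJ)/def2-SVP moves the barrier, counted from the reactant at its lowest located minimum, by no more than 0.3 kcal/mol, in electronic energy in the gas phase: the two values count as about the same. For the second, with B3LYP-D3(BJ)/def2-SVP as the reference, B3LYP/6-31G(d)//B3LYP-D3(BJ)/def2-SVP moves the barrier, counted from the reactant at its lowest located minimum, by no more than 0.4 kcal/mol, in electronic energy in the gas phase: the two values count as about the same. For the third, with B3LYP-D3(BJ)/def2-SVP as the reference, B3LYP-D3(BJ)/6-31G(d)//B3LYP-D3(BJ)/def2-SVP moves the barrier, counted from the reactant at its lowest located minimum, by no more than 0.7 kcal/mol, in electronic energy in the gas phase: the two values count as about the same. For the fourth, with B3LYP-D3(BJ)/def2-SVP as the reference, PBE0-D3(BJ)/def2-TZVP//B3LYP-D3(BJ)/def2-SVP gives a barrier, counted from the reactant at its lowest located minimum, that is 1.2 kcal/mol lower, in electronic energy in the gas phase.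

How high is the barrier itself? This climb is the cost of carrying C3 from O1 to S8. The reference comes out with a barrier of 41.9 kcal/mol at B3LYP-D3(BJ)/def2-SVP in the gas phase, in electronic energy, above the reactant at its lowest located minimum. The first single point gives a barrier of 42.2 kcal/mol at B3LYP/def2-SVP//B3LYP-D3(BJ)/def2-SVP in the gas phase, in electronic energy, above the reactant at its lowest located minimum. The second has a barrier of 41.5 kcal/mol at B3LYP/6-31G(d)//B3LYP-D3(BJ)/def2-SVP in the gas phase, in electronic energy, above the reactant at its lowest located minimum. The third has a barrier of 41.2 kcal/mol at B3LYP-D3(BJ)/6-31G(d)//B3LYP-D3(BJ)/def2-SVP in the gas phase, in electronic energy, above the reactant at its lowest located minimum. The fourth yields a barrier of 40.7 kcal/mol at PBE0-D3(BJ)/def2-TZVP//B3LYP-D3(BJ)/def2-SVP in the gas phase, in electronic energy, above the reactant at its lowest located minimum.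

How does the product stand against the reactant, now that S8 holds C3 and O1 holds the double bond to C6? The reference comes out with a reaction energy of -11.3 kcal/mol at B3LYP-D3(BJ)/def2-SVP in the gas phase, in electronic energy, between the reactant and the product, each at its lowest located minimum. The first single point gives a reaction energy of -10.8 kcal/mol at B3LYP/def2-SVP//B3LYP-D3(BJ)/def2-SVP in the gas phase, in electronic energy, between the reactant and the product, each at its lowest located minimum. The second has a reaction energy of -10.3 kcal/mol at B3LYP/6-31G(d)//B3LYP-D3(BJ)/def2-SVP in the gas phase, in electronic energy, between the reactant and the product, each at its lowest located minimum. The third has a reaction energy of -10.8 kcal/mol at B3LYP-D3(BJ)/6-31G(d)//B3LYP-D3(BJ)/def2-SVP in the gas phase, in electronic energy, between the reactant and the product, each at its lowest located minimum. The fourth yields a reaction energy of -13.6 kcal/mol at PBE0-D3(BJ)/def2-TZVP//B3LYP-D3(BJ)/def2-SVP in the gas phase, in electronic energy, between the reactant and the product, each at its lowest located minimum.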